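How far have the two new bonds come by the time this step reaches its saddle point, and how high is that point?

Let us take it slowly and begin with the drawing, since everything follows from it: `COC(=O)[C:5]#[N+:7][N-:4]C.c1coc([CH:2]=[S:3])n1>>COC(=O)[C:5]1=[N:7][N:4](C)[C@H:2](c2ncco2)[S:3]1`.

As drawn, from left to right, this step is a 1,3-dipolar cycloaddition of a nitrile imine to a thiocarbonyl group.

Partner A is `C[N-:4][N+:7]#[C:5]C(=O)OC`, which bears N4, C5 and N7, and partner B is `[S:3]=[CH:2]c1ncco1`, which bears C2 and S3.

Look at partner A. N7 stands between C5 and N4, the ester group sits on C5, and the methyl group sits on N4. In partner B, S3 is double-bonded to C2, and C2 carries one hydrogen and the oxazole ring.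

Now compare the two sides of the arrow. C5-S3 forms, N4-C2 forms, and a ring of five atons closes through C5, N7, N4, C2 and S3. In the same step, S3-C2 drops to a single bond and C5-N7 drops to a double bond.

That leaves several open questions. Which of the two new bonds has come further at the saddle point? What has happened to the bonds already present? What does it cost to bend each partner, and in which direction do electrons move?

Start with distances. The optimised saddle point has 2.58 Å for C5-S3 and 2.56 Å for N4-C2 at the transition state. In the finished ring we find C5-S3 at 1.79 Å at the product end of the path and N4-C2 at 1.47 Å.

Lengths alone leave the question of progress open, so we turn to bonding. Here, by bond order is meant the Wiberg bond order in the IAO basis, by charge the IAO charge, at B3LYP-D3(BJ)/def2-SVP. For the two new bonds, the bond order of C5-S3 at the transition state, 0.20, is larger than that of N4-C2, 0.14. On the scale of progress, C5-S3 has covered 17% of the way to its product bond order at the transition state, and N4-C2 has covered 12% of the way to its product bond order. Taking this pair as a whole, C5-S3 and N4-C2 are about equally far along at the transition state. The two forming bonds have made 14% of their change in bond order on average at the transition state, and the saddle point is early.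

And the bonds already present? The saddle point keeps a C5-N7 bond order of 2.07 at the transition state, an S3-C2 bond order of 1.65 and an N4-N7 bond order of 1.54.

Before we ask about cost, we need the convention for energies: the level is M06-2X/def2-TZVP//B3LYP-D3(BJ)/def2-SVP in the gas phase and the energies are given in electronic energy with zero-point energy, unless something else is named; a barrier is counted from the complex of the two partners.

What does bending each partner take? The electronic distortion energy of partner B at B3LYP-D3(BJ)/def2-SVP in the gas phase, 0.7 kcal/mol, is smaller than that of partner A, 5.0 kcal/mol. Once both are bent, the calculation finds an electronic interaction energy of -12.3 kcal/mol between the two distorted partners at the transition state at B3LYP-D3(BJ)/def2-SVP in the gas phase.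

Which pairing of orbitals is the closer one? The gap from the HOMO of partner B to the LUMO of partner A at B3LYP-D3(BJ)/def2-SVP, 5.0 eV, is larger than the gap from the HOMO of partner A to the LUMO of partner B at B3LYP-D3(BJ)/def2-SVP, 3.5 eV. Now follow one atom on each partner. On partner A, the path runs from N4 with a charge of -0.21 e at the reactant end of the path to N4 with a charge of -0.17 e at the transition state. On partner B, it runs from C2 with a charge of -0.23 e at the reactant end of the path to C2 with a charge of -0.25 e at the transition state.

So we come to the height of the saddle point. Keeping the structures of the saddle point and of the minima on both sides as B3LYP-D3(BJ)/def2-SVP gave them, the barrier in electronic energy with zero-point energy above the complex of the two partners in the gas phase is 1.0 kcal/mol at B3LYP-D3(BJ)/def2-SVP, 0.1 kcal/mol at PBE0-D3(BJ)/def2-SVP, 0.0 kcal/mol at PBE0-D3(BJ)/def2-TZVP, 1.8 kcal/mol at ωB97X-D/6-311+G(d,p) and 2.2 kcal/mol at M06-2X/def2-TZVP.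

Where does the step end? Its two ends are separated by a -56.0 kcal/mol reaction energy in electronic energy with zero-point energy between the minima at the two ends of the path at M06-2X/def2-TZVP//B3LYP-D3(BJ)/def2-SVP in the gas phase.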